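Two molecules lie in front of me, and I commit to them as drawn: `c1(O)c(c(O)c(c(c1C)O)[CH:6]=[O:3])C(=O)CCc1ccccc1.[C:10]([OH:8])(=O)[C@@H]1CCC[N:9]1/[CH:7]=[CH:2]/C>>C(c1ccccc1)CC(=O)c1c(O)c([C@@H:6]([C@H:2](C)/[CH:7]=[N+:9]2/[C@H]([C:10]([O-:8])=O)CCC2)[OH:3])c(O)c(C)c1O`.

The change drawn is an addition of a proline enamine to an aldehyde.

The forecaster thought at once that C2 should attack C6 and that the acid should deliver H8 to O3. I read the drawn bonds for myself. C6-C2 forms. O3-H8 forms. H8-O8 breaks. C7-C2 drops to a single bond, N9-C7 rises to a double bond, and C6-O3 falls to a single bond. In the product, N9 carries the positive charge and O8 the negative one.

How large is the barrier? The forecaster reasoned that the ring hydroxyl groups should make C6 a poorer target. It reasoned that addition would sacrifice conjugation with the ring. The forecaster expected this to raise the intrinsic cost. Against that, it expected the two ortho hydroxyl groups to polarise the carbonyl group. The acid proton should add further activation. The forecaster assumed that attraction between the two partners would offset much of the cost. The forecaster concluded that this balance would fix its figure for the barrier.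

Where is H8 at the saddle point? The forecaster expected the proton to be in mid-transfer. It reasoned that a bare alkoxide would be very costly. It argued that the transfer should be well advanced as the carbon-carbon bond forms. It expected the ortho hydroxyl groups to make O3 a somewhat weaker base. It expected the developing iminium to make the carboxylate a better leaving partner. The forecaster concluded that H8 should sit slightly closer to O3 than to O8, with H8-O8 stretched.

Now I turn to the calculation.

Both energies and geometries were taken from OrbMol v2, a neural network potential.

The scale is gas-phase electronic energy, from the separated molecules.

The climb comes out as a 2.3 kcal/mol barrier. The blind guess of 4.0 kcal/mol for the barrier ended up 1.7 kcal/mol too high. The barrier is that of one starting conformer.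

For the step as a whole I note a reaction energy of -8.4 kcal/mol, between the separate, relaxed molecules of both sides.

I commit to the heavy atoms now. The new carbon-carbon bond shows a C6-C2 length of 1.95 Å in the transition structure, against a C6-C2 distance of 1.57 Å at the product end.

Wiberg bond orders come from GFN2-xTB. Around C2 I find a C6-C2 bond order of 0.44 at the transition state, a C7-C2 bond order of 1.35 and an N9-C7 bond order of 1.42. At the two oxygen sites I find a C6-O3 bond order of 1.34 and an O8-C10 bond order of 1.23. For the proton I read an H8-O8 bond order of 0.69 and an O3-H8 bond order of 0.15.

That leaves the distances to H8. On the acid side I read an H8-O8 distance of 0.98 Å at the start of the path, against an H8-O8 distance of 1.03 Å at the saddle point. The guess of 1.25 Å for H8-O8 ended up 0.22 Å too long.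

On the aldehyde side I read an O3-H8 distance of 1.00 Å at the path's product end, against an O3-H8 distance of 1.52 Å in the transition structure. The guess of 1.17 Å for O3-H8 was 0.35 Å too short. The potential stands in for ωB97M-V/def2-TZVPD. The energy of the saddle point was lowered by three tenths of a kcal/mol, a correction fitted to DFT on like steps. Zero-point energy is not part of the electronic energies, and a hydrogen moves in this step. Not drawn is a hydrogen bond at all three points, from a hydroxyl hydrogen of the substrate to O3.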